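The forecaster could see the two structures, the bonds that change, the level and the medium. It could see no number of the calculation: no energy, no length, no bond order. Its question was what these structures would do.

The reaction on the page runs `C[Si](C)(C)[N:4]=[N+:5]=[N-:9].C[C:2]#[C:1]C(F)F>>C[Si](C)(C)[n:4]1[n:5][n:9][c:1](C(F)F)[c:2]1C`. As drawn, from left to right, this step is a 1,3-dipolar cycloaddition of an azide to an alkyne. Partner A is `C[Si](C)(C)[N:4]=[N+:5]=[N-:9]`, which bears N4, N5 and N9, and partner B is `C[C:2]#[C:1]C(F)F`, which bears C1 and C2.

What do the drawings show? In partner A the trimethylsilyl group stands on N4, and the chain runs on through N5 to the terminal N9. In partner B a triple bond joins C1 and C2; C1 bears the difluoromethyl group and C2 bears a methyl group. Two bonds form, N4-C2 and N9-C1. The silyl-bearing nitrogen goes to the methyl-bearing carbon, and the terminal nitrogen goes to the carbon with the difluoromethyl group. The product `C[c:2]1[c:1](C(F)F)[n:9][n:5][n:4]1[Si](C)(C)C` is a ring of five atoms, with N4, N5, N9, C1 and C2 as its members.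

Which of the two forming bonds should be the tighter at the saddle point? The forecaster reasoned, mistakenly, that N9 would carry the bulk of the negative charge in the azide and would be its more nucleophilic end; the substituted nitrogen, N4, is in fact the more negative and more nucleophilic end. It reasoned that the inductive pull of the difluoromethyl group would make C1 the more electrophilic alkyne carbon, which is probably mistaken, since such a group usually makes the far carbon, here C2, the more electrophilic one. The forecaster concluded that N9-C1 should be the shorter and more developed of the two. On the same mistaken premise about the azide, the forecaster judged N4 to be the less nucleophilic nitrogen. It expected the methyl group on C2 to be mildly donating, and it expected N4-C2 to be the longer distance. The forecaster guessed a length for each of the two.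

How high should the climb be? The forecaster argued that the azide would have to bend and the alkyne would have to distort from linearity before orbital overlap could become productive. It reasoned that the methyl and silyl groups would add to that cost. It expected the difluoromethyl group to give limited help. The forecaster guessed a figure for the barrier above the complex of the two partners.

Where should the saddle point lie along the path? The forecaster reasoned that the forming bonds would still be long against their final lengths. It reasoned that the azide would already be bent. The forecaster concluded that the saddle point would be central, neither early nor late.

Now the calculation. Does the path stop anywhere on its way? The path runs in one stage.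

How long are the forming bonds at the saddle point? The optimised structure has N9-C1 measuring 2.12 Å at the transition state. The forecast of 2.15 Å for N9-C1 is 0.03 Å longer than the calculated value and counts as a hit. For the bond at the silyl-bearing nitrogen, the calculation finds N4-C2 measuring 2.20 Å. The forecast of 2.30 Å for N4-C2 is 0.10 Å longer than the calculated value and counts as a hit. Set side by side, N4-C2 at the transition state, 2.20 Å, is longer than N9-C1, 2.12 Å. In the product the same two bonds come to N4-C2 measuring 1.37 Å at the product end of the path and N9-C1 measuring 1.36 Å.

Bond orders come next. The bond orders are of Wiberg's kind, in the IAO basis and the charges are IAO charges, at B3LYP-D3(BJ)/def2-SVP. How far have the bonds come at the saddle point? The azide chain stands at an N4-N5 bond order of 1.50 at the transition state and an N5-N9 bond order of 2.09, and the alkyne carbons stand at a C2-C1 bond order of 2.45. For the new bonds, the bond order of N4-C2 at the transition state, 0.29, and that of N9-C1, 0.32, are about the same. Counted as a share of the road to the product, N4-C2 has covered 23% of the way to its product bond order at the transition state, and N9-C1 has covered 24% of the way to its product bond order. At the transition state, N9-C1 and N4-C2 are about equally far along. The two forming bonds have made 23% of their change in bond order on average at the transition state. The blind forecast that the transition state would be central does not hold: the saddle point is early.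

Which frontier pairing lies closer in energy? The gap from the HOMO of partner B to the LUMO of partner A at B3LYP-D3(BJ)/def2-SVP, 7.8 eV, is larger than the gap from the HOMO of partner A to the LUMO of partner B at B3LYP-D3(BJ)/def2-SVP, 7.3 eV.

What remains is the energy. What follows is electronic energy at M06-2X/def2-TZVP on geometries from B3LYP-D3(BJ)/def2-SVP in the gas phase, with each barrier counted from the complex of the two partners, wherever nothing else is named. The step as a whole comes to a reaction energy of -60.2 kcal/mol at M06-2X/def2-TZVP//B3LYP-D3(BJ)/def2-SVP in the gas phase, in electronic energy, between the minima at the two ends of the path. How high is the climb out of the complex? With the saddle point and the minima on both sides kept as optimised at B3LYP-D3(BJ)/def2-SVP, the barrier in electronic energy above the complex of the two partners in the gas phase comes to 25.7 kcal/mol at B3LYP-D3(BJ)/def2-SVP, 25.6 kcal/mol at B3LYP/6-31G(d), 26.0 kcal/mol at B3LYP-D3(BJ)/def2-TZVP, 24.7 kcal/mol at PBE0-D3(BJ)/def2-TZVP and 29.8 kcal/mol at M06-2X/def2-TZVP. The blind forecast of 28.0 kcal/mol for the barrier in electronic energy above the complex of the two partners at M06-2X/def2-TZVP//B3LYP-D3(BJ)/def2-SVP in the gas phase lies 1.8 kcal/mol under the calculated value and counts as a hit.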